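What could the forecaster see? Only the drawn structures, the bonds that change, the level and the medium. It saw no energy, no distance, no bond order. I start from the same place.

The reactant is `C[C:7](=[C:2]=N)/[CH:4]=[CH:1]\C`. I walk along the chain. C1 is an alkene carbon with a methyl group. C1 is bonded to C4, C4 to C7, C7 to C2. C7 carries a methyl group as well. C2 sits between C7 and nitrogen, with a double bond drawn on each side. The product is `[H]/N=[C:2]1\[C:7](C)=[CH:4][CH:1]1C`. The C1-C2 bond forms, so a ring of four atoms closes. No bond breaks. As drawn, C7-C2 drops to a single bond. C7-C4 rises to a double bond. C4-C1 drops to a single bond. The carbon-nitrogen double bond stays, outside the ring.

Now the forecast. The forecaster reasoned that this is a four-electron electrocyclic closure running through a twisted geometry. It reasoned that the central carbon here should be less willing to pyramidalise than in the oxygen analogue (a mistaken premise, since this carbon bends from linear to trigonal planar rather than pyramidalising), so the barrier should sit a bit above that one. It expected the methyl group on C1 to add some cost near the forming bond. The forecaster thought that the cost of the small ring would be largely offset by turning a pi bond into a sigma bond. The energy change was expected to be roughly balanced, so the transition state should be central. The forecaster pictured the new bond as only partly made at the saddle point, so its length there should still be well stretched.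

I take the geometry before anything else. The calculation finds a saddle point with a single imaginary frequency of 648i cm-1, and the path runs in one stage. The reacting atoms form a ring of four atoms there. The calculation gives a C1-C2 distance of 2.13 Å at the transition state, against a C1-C2 distance of 1.55 Å at the product end of the path. On this length: the blind forecast of 2.15 Å for C1-C2 at the transition state came out 0.02 Å too long, which counts as a hit.

Next I ask how far the bonds have come. A word on definitions: charges are IAO charges and bond orders are Wiberg bond orders in the IAO basis, at B3LYP-D3(BJ)/def2-SVP. The calculation gives C1-C2 with a bond order of 0.44 at the transition state. Around the ring it gives C7-C2 with a bond order of 1.36, C7-C4 with a bond order of 1.41 and C4-C1 with a bond order of 1.37. For the new bond, C1-C2 has covered 43% of the way to its product bond order. On the position of the saddle point: the blind forecast that the transition state would be central holds: the transition state is central.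

Do the end carbons polarise? The calculation puts 0.19 e on C2 at the reactant end of the path and 0.20 e on C2 at the transition state. For the other end it puts -0.13 e on C1 at the reactant end of the path and -0.15 e on C1 at the transition state.

Now the energies. The convention comes in here: barriers are counted from the minimum at the reactant end of the path; unless something else is named they are given in electronic energy, in the gas phase, at ωB97M-V/def2-TZVP//B3LYP-D3(BJ)/def2-SVP. From end to end the calculation gives a reaction energy of -4.8 kcal/mol in electronic energy between the minima at the two ends of the path at ωB97M-V/def2-TZVP//B3LYP-D3(BJ)/def2-SVP in the gas phase. At this level that is more downhill than the roughly balanced energy change the forecaster expected. How high is the climb? The geometry level itself gives a 36.8 kcal/mol barrier in electronic energy above the minimum at the reactant end of the path at B3LYP-D3(BJ)/def2-SVP in the gas phase. A second functional gives a 39.2 kcal/mol barrier in electronic energy above the minimum at the reactant end of the path at M06-2X/def2-TZVP//B3LYP-D3(BJ)/def2-SVP in the gas phase. The reference calculation gives a 37.7 kcal/mol barrier in electronic energy above the minimum at the reactant end of the path at ωB97M-V/def2-TZVP//B3LYP-D3(BJ)/def2-SVP in the gas phase. On the barrier: the blind forecast of 30.0 kcal/mol for the barrier in electronic energy above the minimum at the reactant end of the path at ωB97M-V/def2-TZVP//B3LYP-D3(BJ)/def2-SVP in the gas phase came out 7.7 kcal/mol too low.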